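Methoxy member, then cyanomethyl member: `C/[N+:5]([CH2-:8])=[CH:2]/C.CO[CH:6]=[CH2:9]>>CO[C@@H:6]1[CH2:8][N:5](C)[C@@H:2](C)[CH2:9]1` and `C/[N+:5]([CH2-:8])=[CH:2]/C.N#CC[CH:6]=[CH2:9]>>C[N:5]1[CH2:8][C@@H:6](CC#N)[CH2:9][C@@H:2]1C`. The pair shown is made of two reactions of a single class: from left to right as drawn, a 1,3-dipolar cycloaddition of an azomethine ylide to an alkene each time.

One change separates the two drawings: the group on C6, which is a methoxy group in the methoxy member and a cyanomethyl group in the cyanomethyl member. Left-hand side, both members: two separate molecules. One is the same azomethine ylide each time, with a positive formal charge on N5, a negative formal charge on C8 and a double bond C2-N5. The other is the alkene, with its double bond C9-C6. Right-hand side, both members: one neutral molecule, a saturated five-membered ring running N5, C8, C6, C9, C2. Two bonds are new there, C2-C9 and C8-C6. C2-N5 drops to a single bond, C9-C6 drops to a single bond, and the charges on N5 and C8 are gone. Every pair of atoms bonded on the left is still bonded on the right. Now the group. On the left it sits on C6 as a substituent of the alkene; on the right it sits on C6 as a substituent of the ring. Either way it is on an atom whose bonds change. In the methoxy member, oxygen is the atom attached to C6. In the cyanomethyl member, a methylene carbon is attached to C6, and the cyano group hangs from that carbon, one atom away from C6.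

Lower means more negative or less positive, and a lower member is named only where the two differ by more than 1.0 kcal/mol; both reaction energies are defined alike: the difference between the separate, relaxed molecules of the two sides, with the left-hand side subtracted; what is compared throughout is the electronic reaction energy in the gas phase; the structures of reactants and products were optimised once, at B3LYP-D3(BJ)/def2-SVP, and both levels use them. At B3LYP/def2-SVP the reaction energy of the methoxy member is -56.8 kcal/mol and that of the cyanomethyl member -61.4 kcal/mol: a difference of 4.6 kcal/mol, and the cyanomethyl member lies lower. The methoxy member has a reaction energy of -62.7 kcal/mol at B3LYP-D3(BJ)/def2-SVP, the cyanomethyl member one of -68.6 kcal/mol: a difference of 5.9 kcal/mol, and the cyanomethyl member lies lower. On paper, the cyanomethyl member's reaction forwards and the methoxy member's backwards add up to an exchange, whose energy is the cyanomethyl member's reaction energy less the methoxy member's. Between B3LYP/def2-SVP and B3LYP-D3(BJ)/def2-SVP the shifts in reaction energy are -5.9 kcal/mol for the methoxy member, -7.2 kcal/mol for the cyanomethyl member; the difference was -4.6 kcal/mol and becomes -5.9 kcal/mol: a change of 1.3 kcal/mol. In this class, where 381 pairs of 354 reactions are counted, the median sizes are 7.8 kcal/mol for the shift of a reaction energy and 0.7 kcal/mol for the change of a difference; in eight pairs out of ten the change stays at 1.3 kcal/mol or less; 302 pairs can be ranked at B3LYP/def2-SVP, and at B3LYP-D3(BJ)/def2-SVP the ranking is unchanged in 269, reversed in 2 and lost, as too close, in 31; that count includes this pair. Given a further pair from this class, the difference at B3LYP/def2-SVP is kept as the estimate at B3LYP-D3(BJ)/def2-SVP, with 1.3 kcal/mol either way covering eight cases out of ten; of the 302 ranked pairs the ranking survives in 269; single reaction energies are shifted at least twice as much, 7.8 kcal/mol against 0.7 kcal/mol in the median; the accuracy of either level is not what these counts test. For this pair the rule is off by 1.3 kcal/mol, a miss within the 1.3 kcal/mol that covers eight pairs in ten; and the cyanomethyl member keeps the lower reaction energy from B3LYP/def2-SVP to B3LYP-D3(BJ)/def2-SVP.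

How often such an estimate holds was counted on some computed cases of the class; for further cases it may hold less often.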